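Read as drawn, the reactant `C[C:5](=[C:8]=N)/[CH:2]=[CH:3]/N` is an open chain of four reacting carbons. C8 is the cumulated carbon, doubly bonded on one side to C5 and on the other to a nitrogen that bears one hydrogen. C5 carries a methyl group and is joined by a single bond to C2. C2 bears a hydrogen and is doubly bonded to C3, and C3 carries an amino group. In the product `[H]/N=[C:8]1/[C:5](C)=[CH:2][CH:3]1N` the two chain ends are joined, so a ring of four atoms results, with the imine nitrogen outside the ring on C8 and the amino group still on C3. The bond C3-C8 forms. C5-C8 drops to a single bond, C5-C2 rises to a double bond, and C2-C3 drops to a single bond.

The forecaster reasoned that the amino group would make C3 the nucleophilic end of the chain and that C8 would be its electrophilic end, but it was mistaken about C3, since an amino group makes the far carbon of the double bond, here C2, the nucleophilic one. From its mistaken premise it reasoned that such a polar closure should cost less than the closure of a plain hydrocarbon diene. The forecaster argued that C8 would have no substituent to rotate during the closure, and it expected this to spare part of the twisting cost. Against this, the forecaster thought that the building of a small ring and the loss of extended conjugation would cancel much of the gain. The transition state was therefore expected to be central. The forecaster expected a single passage with no intermediate on the way.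

To follow the path, two conventions are needed: what follows is electronic energy at B3LYP-D3(BJ)/def2-SVP in the gas phase wherever nothing else is named, with each barrier counted from the minimum at the reactant end of the path, and the bond orders are of Wiberg's kind, in the IAO basis. The thing to look at near the start of the bond changes is the gap between the two chain ends: 2% into the stretch of the path in which the bonds change, the electronic energy at B3LYP-D3(BJ)/def2-SVP in the gas phase stands at 14.1 kcal/mol above the minimum at the reactant end of the path; C3-C8 is 2.51 Å long (bond order 0.10). The next question is where on this stretch the top of the profile lies. The calculation locates it plainly: the transition state comes at 39% of the stretch of the path in which the bonds change. For the height of that top the calculation gives a barrier in electronic energy above the minimum at the reactant end of the path at B3LYP-D3(BJ)/def2-SVP in the gas phase that comes to 25.2 kcal/mol. On the same geometries the second level gives a barrier in electronic energy above the minimum at the reactant end of the path at ωB97M-V/def2-TZVP//B3LYP-D3(BJ)/def2-SVP in the gas phase that comes to 26.4 kcal/mol. On the height: the blind forecast of 25.0 kcal/mol for the barrier in electronic energy above the minimum at the reactant end of the path at B3LYP-D3(BJ)/def2-SVP in the gas phase came out 0.2 kcal/mol too low, which counts as a hit.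

How far along is the new bond when the top is passed? The calculation finds that C3-C8 is half changed at 43% of the stretch of the path in which the bonds change. Beyond the top, the same pair of atoms is again the place to look: 51% into the stretch of the path in which the bonds change, the electronic energy at B3LYP-D3(BJ)/def2-SVP in the gas phase stands at 23.0 kcal/mol above the minimum at the reactant end of the path; C3-C8 is 2.03 Å long (bond order 0.59). On the position of the top: the blind forecast that the transition state would be central holds: judged by how far the bond changes have come, the transition state is central. On the shape of the profile: the forecast that the path would run in one stage holds: the path runs in one stage.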